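A: Start with what the forecaster could see. It had the two drawn structures, `C1[N:4]([CH:5]=[O:8])[C@H:2]1[CH3:1]` and `C(/[N:4]=[CH:5]\[OH:8])[CH:2]=[CH2:1]`, the list of bonds that change, and the method. It saw no number of the calculation.

B: What do the structures themselves say?

A: A three-membered ring holds N4 and C2. N4 carries the formyl group, C2 carries the methyl group. H1 leaves the methyl carbon, so C1-H1 breaks and O8-H1 forms. The ring bond C2-N4 breaks. C1-C2 rises to a double bond, N4-C5 rises to a double bond, and C5-O8 drops to a single bond. The reacting atoms form a ring of six.

B: How did the forecaster get from there to a barrier?

A: The forecaster reasoned that opening the small ring should help the climb. It thought that taking a hydrogen from a plain methyl group would be costly. It also expected only a weak pull from the product side. The forecaster reasoned that the nitrogen lone pair would give no strong push on the ring bond. Its guess for the barrier was meant to weigh these against one another.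

B: And the geometry?

A: The forecaster thought that a hydrogen passing from carbon to oxygen in such a cyclic array should sit near the midpoint, and it guessed the stretch of the bond to carbon from that. It expected the ring bond to be stretched but still holding. The forecaster reasoned that the new double bonds would need the hydrogen shift to be going on as well. With both coordinates judged that way, it expected a central transition state.

B: Then the calculation. Where do the atoms stand at the saddle point?

A: The calculation starts from C1-H1 measuring 1.10 Å at the reactant end of the path and C2-N4 measuring 1.45 Å. At the top it gives O8-H1 at 1.38 Å and C1-H1 at 1.26 Å and C2-N4 at 2.09 Å at the transition state.

B: Lengths are one scale. What about bond orders?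

A: A word on definitions: the charges are IAO charges and the bond orders are of Wiberg's kind, in the IAO basis, at B3LYP-D3(BJ)/def2-SVP. On that scale, C2-N4 has covered 66% of the way to its product bond order at the transition state, and C1-H1 has covered 44% of the way to its product bond order. For the new bond to oxygen, O8-H1 has covered 37% of the way to its product bond order.

B: And as an overall figure?

A: According to the calculation, on average the three forming and breaking bonds stand at 49% of their change in bond order. It also finds that along the path the bonds change in one stage.

B: How high is the climb?

A: The convention comes before the number: unless something else is named, an energy here is an electronic energy at M06-2X/def2-TZVP on geometries from B3LYP-D3(BJ)/def2-SVP in the gas phase, and a barrier is counted from the minimum at the reactant end of the path. The calculation gives a barrier of 38.8 kcal/mol in electronic energy above the minimum at the reactant end of the path at M06-2X/def2-TZVP//B3LYP-D3(BJ)/def2-SVP in the gas phase. For the whole step it gives a reaction energy of 2.0 kcal/mol in electronic energy between the minima at the two ends of the path at M06-2X/def2-TZVP//B3LYP-D3(BJ)/def2-SVP in the gas phase.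

B: Now guess by guess. The barrier?

A: On the energy, the blind forecast of 37.0 kcal/mol for the barrier in electronic energy above the minimum at the reactant end of the path at M06-2X/def2-TZVP//B3LYP-D3(BJ)/def2-SVP in the gas phase came out 1.8 kcal/mol too low, which counts as a hit.

B: The bond to hydrogen?

A: For that length, the blind forecast of 1.38 Å for C1-H1 at the transition state came out 0.12 Å too long, which counts as a hit.

B: The ring bond?

A: There, the forecast of 1.95 Å for C2-N4 came out 0.14 Å too short, which counts as a hit.

B: And the place of the saddle point on the path?

A: On that point, the blind forecast that the transition state would be central holds: this is a central transition state.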